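`C/[N:6]=[N+:1](\C)[N-:4]C(=O)C(F)(F)F.Cl[C:2]#[CH:8]>>C[N:6]1[N:1](C)[N:4](C(=O)C(F)(F)F)[C:2](Cl)=[CH:8]1`

`CCOC(=O)[N-:4]/[N+:1](C)=[N:6]/C.Cl[C:2]#[CH:8]>>CCOC(=O)[N:4]1[N:1](C)[N:6](C)[CH:8]=[C:2]1Cl`

Read from left to right, both reactions drawn here are of one class: each is a 1,3-dipolar cycloaddition of an azimine to an alkyne.

The single change between the two structures lies on N4: the trifluoroacetyl member carries a trifluoroacetyl group there, and the ethoxycarbonyl member carries an ethoxycarbonyl group, each joined to N4 through its carbonyl carbon. The rest of the two drawings is identical. One reactant in each reaction is an azimine, a chain of three nitrogen atoms. Its central atom, N1, bears a methyl group and the formal positive charge. The terminal atom N6 bears a methyl group and is doubly bonded to N1, and the other terminal atom, N4, bears the formal negative charge. The other reactant is chloroacetylene, with chlorine on C2 and hydrogen on C8, the two carbons joined by a triple bond. In both reactions two bonds form, N6-C8 and N4-C2. N6-N1 drops to a single bond, and C8-C2 becomes a double bond. The varied group therefore stands directly on an atom that gains a bond. Each product is an uncharged five-membered ring of three adjacent nitrogen atoms and two carbon atoms, with the chlorine and the hydrogen on its carbon-carbon double bond.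

Each structure is optimised at B3LYP-D3(BJ)/def2-SVP, and the harmonic frequencies are computed on it at the same level; both members' barriers are counted from the separated molecules; all barriers here come from one level, B3LYP-D3(BJ)/def2-SVP, in the gas phase; at 1.0 kcal/mol or less a gap counts as too close to call; the free energies are for 298.15 K, each molecule taken as an ideal gas at 1 atm; from two separated molecules a barrier in free energy also counts the free motion that is lost when the two move as one at the saddle point, which the electronic energy leaves out.

In electronic energy the calculation gives 8.3 kcal/mol for the trifluoroacetyl member and 6.5 kcal/mol for the ethoxycarbonyl member; the gap is 1.8 kcal/mol, and the lower barrier is the ethoxycarbonyl member's.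

The trifluoroacetyl member's barrier stands at 21.0 kcal/mol and the ethoxycarbonyl member's at 18.9 kcal/mol in free energy: the ethoxycarbonyl member has the lower barrier, by 2.1 kcal/mol.

From electronic energy to free energy the trifluoroacetyl member's barrier moves by +12.7 kcal/mol and the ethoxycarbonyl member's by +12.4 kcal/mol; with its sign, as the ethoxycarbonyl member's barrier less the trifluoroacetyl member's, the gap reads -1.8 kcal/mol and then -2.1 kcal/mol: a move of 0.3 kcal/mol.

Taking the counted pairs of the class together, 532 pairs of 359 reactions, the sizes of the moves have these medians: 13.1 kcal/mol for a barrier, 0.5 kcal/mol for a gap; for eight of ten gaps the move is 1.0 kcal/mol or less; counted over the 355 pairs whose gap is called in electronic energy: the same order in free energy in 315, the other order in 1, too close to call in 39; this pair is one of those counted.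

For a further pair of this class, the gap in free energy is usually found within 1.0 kcal/mol of the gap in electronic energy; the barriers themselves move at least twice as far: 13.1 kcal/mol in the median against 0.5 kcal/mol; none of these numbers says how accurate the harmonic treatment is.

Here the gap moves by 0.3 kcal/mol, which is within the allowance of 1.0 kcal/mol; the ethoxycarbonyl member has the lower barrier in electronic energy and in free energy alike: the order holds.

How often such an estimate holds was counted on some computed cases of the class; for further cases it may hold less often.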